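`CC[C@@:4]1(CC(=O)OC)[CH2:6][C:3](=O)[O:1]1`

The reactant is a four-membered lactone ring. Its ring atoms are O1, C3, C6 and C4. C3 is the carbonyl carbon and is bonded to O1 and C6. C4 is bonded to O1 and C6 and also bears an ethyl group and a methylene attached to a methyl ester group. C6 is a ring methylene that carries only hydrogens besides C3 and C4.

The step as drawn is `CC[C@@:4]1(CC(=O)OC)[CH2:6][C:3](=O)[O:1]1>>CC[C:4](CC(=O)OC)=[CH2:6].O=[C:3]=[O:1]`.

The step drawn here, read from left to right, is a loss of carbon dioxide from a beta-lactone ([2+2] cycloreversion to an alkene).

Setting the two sides against each other, C6-C3 and C4-O1 break. C6-C4 rises to a double bond, and O1-C3 rises to a double bond. The ethyl group and the ester arm stay on C4, and neither holds a bond that changes.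

The saddle point and the minima on both sides were optimised at B3LYP-D3(BJ)/def2-SVP in the gas phase. On those geometries, B3LYP/def2-SVP and M06-2X/6-311+G(d,p) are single points.

How high is the barrier of this one saddle point? How far does its number differ from level to level?

What follows is electronic energy at B3LYP-D3(BJ)/def2-SVP in the gas phase wherever nothing else is named, with each barrier counted from the reactant at its lowest located minimum.

The shifts come first, beginning with the dispersion term. At B3LYP-D3(BJ)/def2-SVP, in electronic energy, the D3(BJ) dispersion term lowers the barrier, counted from the reactant at its lowest located minimum, by 1.3 kcal/mol.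

Next comes the other single-point level, with its own functional and its own basis set. Going from B3LYP-D3(BJ)/def2-SVP to M06-2X/6-311+G(d,p)//B3LYP-D3(BJ)/def2-SVP, in electronic energy in the gas phase, raises the barrier, counted from the reactant at its lowest located minimum, by 5.7 kcal/mol.

What, then, are the barriers themselves? On the geometries optimised at B3LYP-D3(BJ)/def2-SVP, the saddle point's and those of the minima on both sides, the barrier in electronic energy above the reactant at its lowest located minimum in the gas phase comes to 35.1 kcal/mol at B3LYP-D3(BJ)/def2-SVP, 36.3 kcal/mol at B3LYP/def2-SVP and 40.8 kcal/mol at M06-2X/6-311+G(d,p).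

One question remains: how do the two sides of the step compare in energy, the lactone on the left, the alkene and carbon dioxide on the right? The calculation returns a reaction energy in electronic energy between the separate, relaxed molecules of the two sides at B3LYP-D3(BJ)/def2-SVP in the gas phase that comes to -5.1 kcal/mol. Beside it stands a reaction energy in electronic energy between the separate, relaxed molecules of the two sides at B3LYP/def2-SVP//B3LYP-D3(BJ)/def2-SVP in the gas phase that comes to -9.5 kcal/mol. Last comes a reaction energy in electronic energy between the separate, relaxed molecules of the two sides at M06-2X/6-311+G(d,p)//B3LYP-D3(BJ)/def2-SVP in the gas phase that comes to -4.8 kcal/mol.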